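`[H]/N=[C:3](\C)[CH2:4][CH:7](O)[OH:5]`

Start with the bonds. C3-O5 forms, while C4-C3 breaks and C7-O5 breaks. C7-C4, drawn single in the reactant, rises to a double bond in the product. That is the whole bookkeeping of this step, and you can read it straight off `[H]/N=[C:3](\C)[CH2:4][CH:7](O)[OH:5]>>O[CH:7]=[CH2:4].[H]/N=[C:3](\C)[OH:5]`.

What does the starting molecule look like? In `[H]/N=[C:3](\C)[CH2:4][CH:7](O)[OH:5]` the imine carbon C3 carries a methyl group and the methylene C4. C4 leads on to C7, which bears two hydroxyl groups, and O5 is the oxygen of one of them. Where does O5 end up? On C3, with its hydrogen still attached. The molecule then falls into two fragments, `O[CH:7]=[CH2:4]` and `[H]/N=[C:3](\C)[OH:5]`.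

Now look at which atoms take part: C3, C4, C7 and O5. At the saddle point these reacting atoms form a ring of four atoms. The saddle point and the minima on both sides of it were optimised at B3LYP-D3(BJ)/def2-SVP; each other level you will meet is a single point on those geometries.

Two questions are open. How high is the barrier of this four-atom exchange? And how far does the number depend on the level that is named beside it?

Before any energy, you need the convention: unless something else is named, an energy here is an electronic energy at B3LYP-D3(BJ)/def2-SVP in the gas phase, and a barrier is counted from the minimum at the reactant end of the path.

Take the barriers level by level, in the order of the names: on the geometries optimised at B3LYP-D3(BJ)/def2-SVP, the saddle point's and those of the minima on both sides, the barrier in electronic energy above the minimum at the reactant end of the path in the gas phase comes to 79.9 kcal/mol at B3LYP-D3(BJ)/def2-SVP, 80.1 kcal/mol at B3LYP/def2-SVP and 83.5 kcal/mol at M06-2X/def2-TZVP.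

What about the energy of the products? The geometry's own level yields a 13.4 kcal/mol reaction energy in electronic energy between the minima at the two ends of the path at B3LYP-D3(BJ)/def2-SVP in the gas phase. The same functional with the dispersion term left off has an 11.1 kcal/mol reaction energy in electronic energy between the minima at the two ends of the path at B3LYP/def2-SVP//B3LYP-D3(BJ)/def2-SVP in the gas phase. The third level comes to a 14.9 kcal/mol reaction energy in electronic energy between the minima at the two ends of the path at M06-2X/def2-TZVP//B3LYP-D3(BJ)/def2-SVP in the gas phase.

Now the shifts in the barrier, in that same order. What does the dispersion term do? Here, at B3LYP-D3(BJ)/def2-SVP, in electronic energy, the D3(BJ) dispersion term moves the barrier, counted from the minimum at the reactant end of the path, by 0.2 kcal/mol, which counts as about the same. And the third level? In the calculation, set against B3LYP-D3(BJ)/def2-SVP, M06-2X/def2-TZVP//B3LYP-D3(BJ)/def2-SVP raises the barrier, counted from the minimum at the reactant end of the path, by 3.6 kcal/mol, both in electronic energy in the gas phase.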